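Which groups sit at the reacting atoms? Read them off the reaction as drawn: `C[N+:2](=[CH2:9])[CH-:10]/[CH:5]=[CH:3]\[CH3:4]>>C[N:2]([CH3:9])/[CH:10]=[CH:5]\[CH:3]=[CH2:4]`. The step drawn here, read from left to right, is a [1,6] shift of hydrogen from a methyl group, cis to the dipole on the far carbon of the vinyl group, to the methylene end of a vinyl azomethine ylide, giving an N-methyl-1-aminodiene. Start at N2, which bears the positive formal charge, a methyl group and a double bond to the methylene carbon C9. Its third neighbour is C10, the carbon with the negative formal charge and one hydrogen. From C10 the chain runs to C5, double-bonded to C3, and C3 bears the methyl carbon C4, with H4 among its hydrogens. What changes? The C4-H4 bond breaks and the C9-H4 bond forms. N2-C9 drops to a single bond, C3-C5 drops to a single bond, C5-C10 rises to a double bond and C4-C3 rises to a double bond. The product is neutral: C9 is a methyl group on N2, and C4 is a methylene end. Electronic energies in the gas phase, barriers from the reactant at its lowest located minimum; both levels on geometries from B3LYP-D3(BJ)/def2-SVP. From M06-2X/def2-TZVP to ωB97M-V/def2-TZVP this step's barrier goes from 9.1 kcal/mol to 8.5 kcal/mol: by -0.6 kcal/mol. In its class 127 steps are computed alike, median move -0.6 kcal/mol; between -1.2 kcal/mol and 0.0 kcal/mol fall eight of ten moves: this step lies inside that span. The rule to carry over to a next step of this class computed alike: barrier at M06-2X/def2-TZVP plus the class's median gives the barrier at ωB97M-V/def2-TZVP, within 0.6 kcal/mol for eight of ten or more of the steps counted. Before anything is added, this step's two barriers stand 0.6 kcal/mol apart; once the median is added the distance is 0.0 kcal/mol (the sum: 8.5 kcal/mol): within the allowance. This step belongs to the 127 steps counted.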